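`c1ccc([CH:4]=[N+:6]=[N-:7])cc1.FC(F)[C:8]#[CH:5]>>FC(F)[C:8]1=[CH:5][N:7]=[N:6][C@H:4]1c1ccccc1`

`O=S(=O)(c1ccccc1)[CH:4]=[N+:6]=[N-:7].FC(F)[C:8]#[CH:5]>>O=S(=O)(c1ccccc1)[C@@H:4]1[N:6]=[N:7][CH:5]=[C:8]1C(F)F`

Taken from left to right as drawn, the one reaction is a 1,3-dipolar cycloaddition of a diazo compound to an alkyne and so is the other.

Both the phenyl member and the phenylsulfonyl member take the same terminal alkyne, with a difluoromethyl group on C8 and a hydrogen on C5. Both also bring the same diazo unit of C4, N6 and N7, with a plus charge on N6 and a minus charge on N7, and in both C4 carries one hydrogen and one other group. The left-hand side of each reaction is two separate molecules, the diazo compound and the alkyne. The right-hand side is one molecule with a ring of five atoms, running C4, N6, N7, C5, C8 and back to C4.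

The right-hand side has two bonds that the left-hand side lacks: C4-C8 forms between the diazo carbon and the inner alkyne carbon, and N7-C5 forms between the end nitrogen and the terminal alkyne carbon. C4-N6, a double bond on the left, drops to a single bond on the right. C8-C5 is a triple bond on the left and a double bond on the right. The two formal charges are gone.

The one group that changes is the one on C4. In the phenyl member it is a phenyl ring, bonded to C4 through a ring carbon. In the phenylsulfonyl member it is a phenylsulfonyl group, bonded to C4 through a sulfur that carries two oxygens and the phenyl ring. On both sides of both reactions this group sits directly on C4, an atom whose bonds change: on the left as the diazo carbon, on the right as the ring carbon between N6 and C8.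

Structures are not part of the comparison: reactants and products are those optimised at B3LYP-D3(BJ)/def2-SVP for both levels; either member's reaction energy is a difference between the separate, relaxed molecules of the two sides: right-hand side less left-hand side; what is compared throughout is the electronic reaction energy in the gas phase; reaction energies are ranked with their signs, the more negative being the lower, and not ranked at 1.0 kcal/mol or less apart.

For the reaction energy at M06-2X/def2-TZVP the calculation returns -51.4 kcal/mol for the phenyl member and -54.5 kcal/mol for the phenylsulfonyl member: a difference of 3.1 kcal/mol, and the phenylsulfonyl member lies lower.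

At ωB97M-V/def2-TZVP the phenyl member shows a reaction energy of -56.8 kcal/mol, the phenylsulfonyl member one of -58.9 kcal/mol, so that the phenylsulfonyl member lies 2.1 kcal/mol lower.

Subtracting the phenyl member's reaction energy from the phenylsulfonyl member's gives the energy of a formal exchange: the phenylsulfonyl member's reaction forwards, the phenyl member's backwards.

The phenyl member's reaction energy shifts by -5.4 kcal/mol between M06-2X/def2-TZVP and ωB97M-V/def2-TZVP; the phenylsulfonyl member's shifts by -4.4 kcal/mol; with its sign, the difference is -3.1 kcal/mol before and -2.1 kcal/mol after the change, 1.0 kcal/mol apart.

Within the class (329 counted pairs from 315 reactions), signs aside, the median is 5.1 kcal/mol for a reaction energy's shift and 0.4 kcal/mol for a difference's change, and 0.7 kcal/mol bounds the change in eight pairs out of ten; for the 261 pairs that can be ranked at M06-2X/def2-TZVP, the ranking at ωB97M-V/def2-TZVP is the same in 254, reversed in none and too close to call in 7; this pair was itself counted.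

For a pair of the class that was not counted, estimate the difference at ωB97M-V/def2-TZVP by the one at M06-2X/def2-TZVP; eight times out of ten the two lie within 0.7 kcal/mol; the ranking is kept in 254 of 261 ranked pairs; one reaction energy alone shifts by 5.1 kcal/mol in the median, at least double the 0.4 kcal/mol of a difference; the counts compare one setting with the other and give no verdict on either level.

For this pair the rule is off by 1.0 kcal/mol, a miss outside the 0.7 kcal/mol that covers eight pairs in ten; and the phenylsulfonyl member keeps the lower reaction energy from M06-2X/def2-TZVP to ωB97M-V/def2-TZVP.

How often such an estimate holds was counted on some computed cases of the class; for further cases it may hold less often.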